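`[N-:7]=[N+:2]=[O:4].CC(=O)O[CH:8]=[C:6](C)C`

How does the barrier for adding nitrous oxide across an alkene respond when the group on C8 goes from acetoxy to methoxycarbonyl?

Begin with what the drawings show. The acetoxy member is `[N-:7]=[N+:2]=[O:4].CC(=O)O[CH:8]=[C:6](C)C>>CC(=O)O[C@H:8]1[O:4][N:2]=[N:7][C:6]1(C)C`, and the methoxycarbonyl member is `[N-:7]=[N+:2]=[O:4].COC(=O)[CH:8]=[C:6](C)C>>COC(=O)[C@H:8]1[O:4][N:2]=[N:7][C:6]1(C)C`. In each alkene C6 carries two methyl groups, and C8 carries one hydrogen and the group that varies. The acetoxy group is bound to C8 through an oxygen atom, while the methoxycarbonyl group is bound to C8 through its carbonyl carbon. Nitrous oxide, `[N-:7]=[N+:2]=[O:4]`, is common to both, with N7 at one end and O4 at the other. Two bonds form, O4-C8 and N7-C6, and C8-C6 and N2-O4 each drop to a single bond. The product is a ring of five atoms: O4, N2, N7, C6 and C8. The one change sits directly on C8, an atom that gains a bond, and its neighbour C6 is drawn alike in both members.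

Now, what would one expect from these structures alone? The forecaster reasoned that nitrous oxide is a weak dipole with a low-lying empty orbital. It reasoned that such a dipole should pair best with an alkene whose filled orbital is raised by donor groups. The forecaster expected the acetoxy oxygen to push density onto C6, where N7 bonds. The forecaster expected the methoxycarbonyl group to withdraw density from the double bond and widen the orbital gap. The forecaster concluded that the acetoxy member would have the lower barrier. It guessed the size of the gap as well.

The setting, unless another is named: electronic energy, ωB97M-V/def2-TZVP//B3LYP-D3(BJ)/def2-SVP, the gas phase, with a barrier measured from the separated molecules. On the order of the two members, the blind forecast that the acetoxy member would have the lower barrier holds: the barrier in electronic energy above the separated molecules at ωB97M-V/def2-TZVP//B3LYP-D3(BJ)/def2-SVP in the gas phase for the methoxycarbonyl member, 32.1 kcal/mol, is higher than that for the acetoxy member, 29.3 kcal/mol. The barrier in electronic energy above the separated molecules at ωB97M-V/def2-TZVP//B3LYP-D3(BJ)/def2-SVP in the gas phase of the acetoxy member lies 2.8 kcal/mol below that of the methoxycarbonyl member. The blind forecast of 3.0 kcal/mol for the gap by which the acetoxy member would lie below the other, both barriers taken in electronic energy above the separated molecules at ωB97M-V/def2-TZVP//B3LYP-D3(BJ)/def2-SVP in the gas phase, came out 0.2 kcal/mol too large, which counts as a hit.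

Now go to the transition states and take the forming bonds one at a time. The varied group stands on C8, the carbon that O4 reaches. O4-C8 at the transition state of the methoxycarbonyl member, 2.08 Å, is shorter than that bond at the transition state of the acetoxy member, 2.13 Å. The neighbouring carbon C6, with its two methyl groups, is where N7 arrives. N7-C6 at the transition state of the acetoxy member, 2.00 Å, is longer than that bond at the transition state of the methoxycarbonyl member, 1.93 Å.

How far have the bonds come in each member? The bond orders are of Wiberg's kind, in the IAO basis, at B3LYP-D3(BJ)/def2-SVP. The two members are about the same in the mean share of their change in bond order that the two forming bonds have made and the synchronicity, all at the transition state.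

Where does each step end? The reaction energy in electronic energy between the separate, relaxed molecules of the two sides at ωB97M-V/def2-TZVP//B3LYP-D3(BJ)/def2-SVP in the gas phase for the methoxycarbonyl member, -8.8 kcal/mol, is higher than that for the acetoxy member, -17.6 kcal/mol. Back at the barriers, the barrier in electronic energy above the separated molecules at B3LYP-D3(BJ)/def2-SVP in the gas phase for the acetoxy member, 24.0 kcal/mol, is lower than that for the methoxycarbonyl member, 27.3 kcal/mol.

Which way does the N7-C6 distance at the transition state go with the barrier in this pair?

In this pair the lower barrier in electronic energy above the separated molecules at ωB97M-V/def2-TZVP//B3LYP-D3(BJ)/def2-SVP in the gas phase goes with the longer N7-C6 distance at the transition state.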